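Start with the groups around the reacting atoms in `CC[C:1](/[CH:4]=[CH:2]/COC[CH:5]=[CH2:9])=[CH2:3]>>CC[C:1]1=[CH:4][C@@H:2]2COC[C@@H:5]2[CH2:9][CH2:3]1`. C1 carries an ethyl group and the methylene end C3, and a single bond joins it to C4. C4 carries only a hydrogen. C2, at the far end of the diene, bears a methylene group, and an oxygen links that to another methylene group on C5. C5 is the inner carbon of a vinyl group, and C9 is its methylene end. So the tether runs from C2 to C5, and the two unsubstituted ends, C3 and C9, face the job of joining up.

Two bonds form, C2-C5 and C3-C9. C4-C1 rises to a double bond, while C2-C4, C1-C3 and C5-C9 each drop to a single bond. The product has a six-membered carbon ring bearing the ethyl group, with a five-membered ring holding the oxygen fused to it. As drawn, from left to right, this step is an intramolecular Diels-Alder reaction.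

How high is the saddle point of this step? How much energy comes out on the way to the product? And how far do those figures differ from one level to another? The saddle point and the minima on both sides were optimised at B3LYP-D3(BJ)/def2-SVP in gas phase, and every other level here is a single point on those geometries. The optimised saddle point has a cis ring fusion.

Unless something else is named, an energy here is an electronic energy at B3LYP-D3(BJ)/def2-SVP in the gas phase and a barrier is counted from the reactant at its lowest located minimum. The climb from the reactant comes to a 20.8 kcal/mol barrier at B3LYP-D3(BJ)/def2-SVP in the gas phase, in electronic energy, above the reactant at its lowest located minimum. For the whole step, the calculation finds a reaction energy of -38.4 kcal/mol at B3LYP-D3(BJ)/def2-SVP in the gas phase, in electronic energy, between the reactant and the product, each at its lowest located minimum.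

Next, the same geometries again. That single point gives an 18.7 kcal/mol barrier at PBE0-D3(BJ)/def2-SVP//B3LYP-D3(BJ)/def2-SVP in the gas phase, in electronic energy, above the reactant at its lowest located minimum. The product side of it carries a reaction energy of -49.1 kcal/mol at PBE0-D3(BJ)/def2-SVP//B3LYP-D3(BJ)/def2-SVP in the gas phase, in electronic energy, between the reactant and the product, each at its lowest located minimum. Set against B3LYP-D3(BJ)/def2-SVP, PBE0-D3(BJ)/def2-SVP//B3LYP-D3(BJ)/def2-SVP lowers the barrier, counted from the reactant at its lowest located minimum, by 2.1 kcal/mol; both barriers are in electronic energy in the gas phase.

Two further single points come next. The first of them gives a 22.5 kcal/mol barrier at M06-2X/6-31G(d)//B3LYP-D3(BJ)/def2-SVP in the gas phase, in electronic energy, above the reactant at its lowest located minimum, and for the whole step it has a reaction energy of -44.2 kcal/mol at M06-2X/6-31G(d)//B3LYP-D3(BJ)/def2-SVP in the gas phase, in electronic energy, between the reactant and the product, each at its lowest located minimum. Set against B3LYP-D3(BJ)/def2-SVP, M06-2X/6-31G(d)//B3LYP-D3(BJ)/def2-SVP raises the barrier, counted from the reactant at its lowest located minimum, by 1.7 kcal/mol; both barriers are in electronic energy in the gas phase.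

The second of them brings a 25.3 kcal/mol barrier at M06-2X/def2-TZVP//B3LYP-D3(BJ)/def2-SVP in the gas phase, in electronic energy, above the reactant at its lowest located minimum. Reactant and product now stand apart by a reaction energy of -38.3 kcal/mol at M06-2X/def2-TZVP//B3LYP-D3(BJ)/def2-SVP in the gas phase, in electronic energy, between the reactant and the product, each at its lowest located minimum. Set against B3LYP-D3(BJ)/def2-SVP, M06-2X/def2-TZVP//B3LYP-D3(BJ)/def2-SVP raises the barrier, counted from the reactant at its lowest located minimum, by 4.5 kcal/mol; both barriers are in electronic energy in the gas phase.

One single point remains. On the saddle point it yields a 25.5 kcal/mol barrier at ωB97M-V/def2-TZVP//B3LYP-D3(BJ)/def2-SVP in the gas phase, in electronic energy, above the reactant at its lowest located minimum. The step as a whole comes out with a reaction energy of -41.3 kcal/mol at ωB97M-V/def2-TZVP//B3LYP-D3(BJ)/def2-SVP in the gas phase, in electronic energy, between the reactant and the product, each at its lowest located minimum. Set against B3LYP-D3(BJ)/def2-SVP, ωB97M-V/def2-TZVP//B3LYP-D3(BJ)/def2-SVP raises the barrier, counted from the reactant at its lowest located minimum, by 4.7 kcal/mol; both barriers are in electronic energy in the gas phase.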